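Which bonds are made and broken in `C#[C:7][C:6](=C)/[N:1]=[CH:9]/C>>C=[C:6]=[N+:1]=[C-:9]C.C#[CH:7]`, and how high is the barrier of this step? A class means here the same pattern of bonds that form, break or change their order, between the same elements; its members are steps of two public data sets, computed anew. One bond forms, C7-H9, and two bonds break, C9-H9 and C6-C7. The reactant `C#[C:7][C:6](=C)/[N:1]=[CH:9]/C` is an open chain of six carbons and one nitrogen, and no ring is drawn in it or in either product. It is an imine: N1 is joined to C9 by a double bond and to C6 by a single bond, and it carries no hydrogen. C9 carries a methyl group and the hydrogen H9. C6 carries a methylene end through a double bond and, through a single bond, C7, the inner carbon of a terminal alkyne. The atoms C9, N1, C6 and C7 make up a chain of four in the drawn reactant, so H9 starts on one end of that chain and finishes on the other. The one molecule gives two. Ethyne `C#[CH:7]` takes away the two alkyne carbons, with the former H9 now on C7 and its triple bond as drawn in the reactant. The other product, `C=[C:6]=[N+:1]=[C-:9]C`, keeps four carbons and the nitrogen, and what is new in it is the double bond C6-N1. This makes an unbroken run of three double bonds from the methylene end to C9. N1 now bears a positive formal charge, and C9, left with its methyl group and no hydrogen, bears a negative one. Electronic energies in the gas phase, barriers from the minimum at the reactant end of the path; both levels on geometries from B3LYP-D3(BJ)/def2-SVP. Between M06-2X/def2-TZVP and ωB97M-V/def2-TZVP this step's barrier moves by +1.5 kcal/mol: from 81.7 kcal/mol to 83.2 kcal/mol. That move has a median of +0.3 kcal/mol in its class (48 steps computed alike) and runs from -0.4 kcal/mol to +1.1 kcal/mol in eight of ten: this step lies over the upper end of that span. Between M06-2X/def2-TZVP and ωB97M-V/def2-TZVP the class's median move is small, +0.3 kcal/mol: on a next step of this class computed alike it is the allowance that counts: 0.8 kcal/mol around the barrier at M06-2X/def2-TZVP with the median added, as in eight of ten or more of these steps. This step's own sum, 82.0 kcal/mol, misses its barrier at ωB97M-V/def2-TZVP by 1.2 kcal/mol: more than the allowance; with nothing added the two barriers lie 1.5 kcal/mol apart; this step is itself among the 48 steps counted.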